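Start with the groups on the reacting atoms, and read them off the drawing: `CC[C:3]#[N+:1][N-:6]C.C/[CH:4]=[N:5]/C>>CC[C:3]1=[N:1][N:6](C)[C@@H:4](C)[N:5]1C`. The step drawn here, read from left to right, is a 1,3-dipolar cycloaddition of a nitrile imine to an imine. What do you see on the left? In `CC[C:3]#[N+:1][N-:6]C`, the three-atom chain runs C3, N1, N6; an ethyl group sits on C3, a methyl group sits on N6, and the drawing puts a formal plus charge on N1 and a formal minus charge on N6. C3-N1 is drawn as a triple bond. In `C/[CH:4]=[N:5]/C`, C4 carries a methyl group and a hydrogen, N5 carries a methyl group, and N5-C4 is drawn as a double bond. And on the right? You find one molecule, `CC[C:3]1=[N:1][N:6](C)[C@@H:4](C)[N:5]1C`, with a five-membered ring made of C3, N1, N6, C4 and N5, and with no formal charges. Which bonds are new? C3-N5 forms between one end of the chain and the nitrogen of the second molecule; N6-C4 forms between the other end of the chain and the carbon of that same molecule. Which are gone? No bond breaks outright in the drawing. N5-C4 drops to a single bond, and C3-N1 is a double bond on the product side. C4 is a stereocentre on the product side, drawn with one configuration. The two reaction energies told here are taken between the separate, relaxed molecules of the two sides, as the product side's energy less the reactant side's; everything here is at B3LYP-D3(BJ)/def2-SVP in the gas phase, the geometries and harmonic frequencies too; in this class two molecules become one. This step's reaction energy: -63.0 kcal/mol in electronic energy, -57.7 kcal/mol with zero-point energy; the correction is +5.3 kcal/mol. Zero-point energy is what vibrations hold even at absolute zero; two molecules end as one, so free motion has turned into further vibrations, and the product side holds more zero-point energy. Over 22,029 computed steps of every class in which two molecules become one (up to 28 non-hydrogen atoms), the correction has a median of +4.5 kcal/mol, and four in five lie between +3.4 kcal/mol and +5.6 kcal/mol; without a class to go by, the estimate is the electronic reaction energy plus 4.5 kcal/mol, give or take 1.1 kcal/mol. That count is mostly of cycloadditions, though, and a whole class of any kind can lie outside its margin. +5.3 kcal/mol is the median correction of 49 counted steps of this one class; four in five of them lie from +4.6 kcal/mol to +6.3 kcal/mol; the step told here stands inside that range. Knowing the class sharpens the estimate: add 5.3 kcal/mol to the electronic reaction energy of a further step to reach the one with zero-point energy, margin 1.0 kcal/mol, as far as that range reaches from the median; the two margins come from how far the corrections scatter; the error of the level itself is in neither. Worked on this step, the rule by the count of molecules gives -58.5 kcal/mol; computed: -57.7 kcal/mol; 0.8 kcal/mol apart, inside the count's margin of 1.1 kcal/mol. The class's rule on this step: -63.0 kcal/mol plus 5.3 kcal/mol gives -57.7 kcal/mol, which is the computed value to the tenth; on this step the class's rule is the closer of the two.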